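Study notes on this one, starting with the groups on and next to the reacting atoms, in the step as drawn: `CO[C:5]1=[C:1](N(C)C(C)=O)[C@H:7]2CC[C@@H:9]1[C:6]2=[O:8]>>CO[C:5]1=[CH:9]CC[CH:7]=[C:1]1N(C)C(C)=O.[C-:6]#[O+:8]`.

The step drawn here, read from left to right, is a cheletropic loss of carbon monoxide from a cyclic ketone to a diene.

In the reactant, C6 is the ketone carbon: it is double-bonded to O8 and has C7 and C9 as its two other partners. C7 and C9 are the bridgeheads of a bicyclic skeleton, and C6 is its one-atom bridge. Each bridgehead carries one hydrogen and one methylene carbon, and these two methylene carbons are bonded to each other. The remaining bridge is the double bond between C1 and C5, with C1 bonded to C7 and C5 bonded to C9. C1 carries an amide nitrogen, which also bears a methyl group and an acetyl group. C5 carries a methoxy group. Leaving C6 out of the count, the skeleton's carbons make up a six-membered ring.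

C7-C6 and C9-C6 are the two bonds that break, and C6 departs with O8 as `[C-:6]#[O+:8]`. C6-O8 is drawn there as a triple bond, with a formal negative charge on C6 and a formal positive charge on O8. In the ring product `CO[C:5]1=[CH:9]CC[CH:7]=[C:1]1N(C)C(C)=O`, C7-C1 rises to a double bond, C5-C9 rises to a double bond, and C1-C5 drops to a single bond. C1 and C5, with their nitrogen and oxygen substituents, are the inner carbons of the diene, and C7 and C9 are its ends. C7 and C9 are stereocentres in the reactant, and the product has no stereocentre.

No structure was relaxed in a solvent model: each such model acts on the gas-phase geometries as they are; barriers are told in electronic energy, at B3LYP-D3(BJ)/def2-SVP; every barrier is taken from the reactant at its lowest located minimum.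

For this step a barrier of 34.0 kcal/mol in a conductor-like polarizable continuum model of acetonitrile stands beside one of 35.3 kcal/mol in the SMD (solvation model based on density) continuum model of acetonitrile, a shift of +1.3 kcal/mol with the change of model.

In the class as counted, 453 steps, the shift of the barrier has +1.3 kcal/mol as its median and +1.0 kcal/mol to +2.1 kcal/mol as the span of eight in ten; this step, itself counted, lies within that span.

Turning to a further step of this class, its barrier in the conductor-like model of acetonitrile plus 1.3 kcal/mol stands for the one in the SMD model of acetonitrile; the margin on that is 0.8 kcal/mol, the span's greatest distance from the median; no error of a continuum model is in that margin, only the spread of the shift; with 0.8 kcal/mol of margin on 1.3 kcal/mol, eight cases of ten share the sign of the shift, while its size runs from +1.0 kcal/mol to +2.1 kcal/mol.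

For the step at hand, 34.0 kcal/mol plus 1.3 kcal/mol gives 35.3 kcal/mol, the very value computed in the SMD model of acetonitrile, to the tenth; with nothing added the gap would be 1.3 kcal/mol.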